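`O=[c:6]1[o:1][c:3](-c2cccc(C(F)(F)F)c2)[n:9][s:7]1`

Let us start with what hangs on the ring before we touch anything. C3 carries the aryl ring with its trifluoromethyl group, and it is bonded to O1 and to N9. C6 carries the carbonyl oxygen outside the ring, and it is bonded to O1 and to S7. S7 is bonded to N9, and that closes the five-membered ring. On the board the step is `O=[c:6]1[o:1][c:3](-c2cccc(C(F)(F)F)c2)[n:9][s:7]1>>O=[C:6]=[O:1].FC(F)(F)c1cccc([C:3]#[N+:9][S-:7])c1`. The step drawn here, read from left to right, is a loss of carbon dioxide from a 1,3,4-oxathiazol-2-one to a nitrile sulfide. Two bonds break, C3-O1 and S7-C6, so C6 leaves with O1 and its carbonyl oxygen, and C3, N9 and S7 stay together in the other fragment.

What should we look for from these structures alone? The forecaster reasoned that conjugation in the ring would stabilise the reactant, and it argued that the nitrile sulfide would be a reactive, high-energy species. The forecaster expected a cost below that of a bare bond homolysis, because both bonds should relax cooperatively and C6 should straighten smoothly toward carbon dioxide. The forecaster judged S7-C6 to be the weaker of the two bonds. Stretching it first should cost less, and C6 should begin to straighten with it. The forecaster expected C3-O1 to release only once the lone pair on N9 could push electron density toward C3. So S7-C6 should run ahead of C3-O1. Both bonds should still lengthen in the same transition region, and that would make one stage through one transition state. The forecaster argued that a strongly endothermic step should place the transition state late.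

We turn to the calculation: what follows is electronic energy at B3LYP-D3(BJ)/def2-SVP in the gas phase wherever nothing else is named, with each barrier counted from the minimum at the reactant end of the path. The bond orders are of Wiberg's kind, in the IAO basis and the charges are IAO charges. We put a finger on C3-O1 and S7-C6: 23% into the stretch of the path in which the bonds change, the electronic energy at B3LYP-D3(BJ)/def2-SVP in the gas phase stands at 23.7 kcal/mol above the minimum at the reactant end of the path; C3-O1 is 1.72 Å long (bond order 0.68), S7-C6 is 2.01 Å long (0.79). Where does the transition state lie? The transition state comes at 50% of the stretch of the path in which the bonds change. For the height of this saddle point the calculation gives a 42.9 kcal/mol barrier in electronic energy above the minimum at the reactant end of the path at ωB97M-V/def2-TZVP//B3LYP-D3(BJ)/def2-SVP in the gas phase. Beside it stands a 34.8 kcal/mol barrier in electronic energy above the minimum at the reactant end of the path at B3LYP-D3(BJ)/def2-SVP in the gas phase. The blind forecast of 32.0 kcal/mol for the barrier in electronic energy above the minimum at the reactant end of the path at B3LYP-D3(BJ)/def2-SVP in the gas phase lies 2.8 kcal/mol under the calculated value. On the position of the saddle point, the blind forecast that the transition state would be late holds: judged by how far the bond changes have come at the transition state, 63% on average (under 40% early, over 60% late), the transition state is late; the per cent of the stretch says where it lies on the way, which is another measure.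

Do C3-O1 and S7-C6 change together or one after the other? C3-O1 is further along than S7-C6 at the transition state. The blind forecast that S7-C6 would change before C3-O1 along the path has the numbers leaning against it: they put C3-O1 ahead, though not by enough on every measure for a firm call. The forecast that the path would run in one stage holds: along the path the bonds change in one stage.

We read C3-O1 and S7-C6 once more beyond the saddle point: 76% into the stretch of the path in which the bonds change, the electronic energy at B3LYP-D3(BJ)/def2-SVP in the gas phase stands at 28.5 kcal/mol above the minimum at the reactant end of the path; C3-O1 is 2.28 Å long (bond order 0.07), S7-C6 is 2.48 Å long (0.24). The point at 76% of that stretch is not the path's end: its energy stands 19.7 kcal/mol above the minimum at the product end of the path. The calculation gives a reaction energy in electronic energy between the minima at the two ends of the path at B3LYP-D3(BJ)/def2-SVP in the gas phase that comes to 8.8 kcal/mol. B3LYP-D3(BJ)/def2-SVP puts this step's reaction energy too low: on the same geometries ωB97M-V/def2-TZVP gives +18.1 kcal/mol.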